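Which groups sit on the reacting atoms, and what becomes of them? The step is drawn as `O=[c:2]1[o:5][c:1](-c2ccc(-c3cccc(Cl)c3)o2)[n:3][s:6]1>>O=[C:2]=[O:5].Clc1cccc(-c2ccc([C:1]#[N+:3][S-:6])o2)c1`.

The step drawn here, read from left to right, is a loss of carbon dioxide from a 1,3,4-oxathiazol-2-one to a nitrile sulfide.

What stands on the left? It is one molecule, `O=[c:2]1[o:5][c:1](-c2ccc(-c3cccc(Cl)c3)o2)[n:3][s:6]1`, and its five-membered ring holds two carbons, one oxygen, one nitrogen and one sulfur. Within that ring, C2 is bonded to O5 and to S6, O5 is bonded to C1, and N3 links C1 to S6.

What do the two ring carbons carry? C2 bears a carbonyl oxygen outside the ring. C1 bears a furan ring, attached through a furan carbon next to the furan oxygen. The other carbon next to that oxygen bears a phenyl ring, and this phenyl ring has a chlorine meta to its link with the furan.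

What stands on the right? There are two separate molecules. The first is carbon dioxide, `O=[C:2]=[O:5]`, in which C2 has a double bond to O5 and another to the former carbonyl oxygen. The second is `[S-:6][N+:3]#[C:1]c1ccc(-c2cccc(Cl)c2)o1`, an open chain in which the furan-bearing C1 is joined to N3 and N3 to the terminal S6. It has a positive formal charge on N3 and a negative one on S6.

Which bonds change in the drawing? C1-O5 breaks and S6-C2 breaks. No pair of atoms that stands apart on the left is bonded on the right. C1-N3 is drawn double in the ring and triple in the chain, and C2-O5 is drawn single in the ring and double in carbon dioxide.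

Electronic energies in the gas phase are used throughout; by reaction energy is meant the difference between the separate, relaxed molecules of the two sides; the geometries come from B3LYP-D3(BJ)/def2-SVP and stay the same at both levels.

The reaction energy of this step is 13.3 kcal/mol at B3LYP-D3(BJ)/def2-SVP, 11.1 kcal/mol at B3LYP-D3(BJ)/def2-TZVP: the reaction energy shifts by -2.2 kcal/mol.

Within the class, over 261 counted steps, the same change of level shifts the reaction energy by -2.9 kcal/mol in the median, by -3.2 kcal/mol to -2.2 kcal/mol in eight of ten; among those counted, this step lies at the upper end of that span.

For a further step in this class, take 2.9 kcal/mol off its reaction energy at B3LYP-D3(BJ)/def2-SVP to estimate the one at B3LYP-D3(BJ)/def2-TZVP; 0.7 kcal/mol is the margin (how far that span reaches from its median); such a margin covers the move from one level to the other and says nothing of the error left at the second.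

Applied to this step, the rule turns 13.3 kcal/mol into 10.4 kcal/mol (less 2.9 kcal/mol); the value computed at B3LYP-D3(BJ)/def2-TZVP is 11.1 kcal/mol; the difference, 0.7 kcal/mol, is inside the margin. For steps of this kind the more reliable ωB97M-V/def2-TZVP puts the reaction energy about 10 kcal/mol higher than B3LYP-D3(BJ)/def2-TZVP does, which would make it about +21 kcal/mol for this step.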